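What sits on the reacting atoms? In `C[c:6]1[n:4][n:8][n:1](-c2ccc(C#N)cc2)[n:5]1>>C[C:6]#[N+:5][N-:1]c1ccc(C#N)cc1.[N:4]#[N:8]`, a methyl group sits on C6, and an aryl ring with a para cyano group sits on N1. Around the ring run C6, N4, N8, N1 and N5, in that order. The step drawn here, read from left to right, is a loss of dinitrogen from a 2,5-disubstituted tetrazole to a nitrile imine. Two ring bonds break, C6-N4 and N1-N8. N4 and N8 leave as dinitrogen, and C6, N5 and N1 stay joined, keeping the methyl and aryl groups. On the right, C6 and N5 are drawn with a triple bond, and N1 carries the negative charge.

What ought such a step to cost? The forecaster reasoned that the closed ring would be stabilised and the open dipole high in energy, so the step should run uphill. It expected the new nitrogen-nitrogen triple bond to repay part of that cost and leave the rest. The forecaster reasoned that the barrier should lie above the reaction energy, since two strong ring bonds would have to stretch before dinitrogen could leave. It judged that the para cyano group should lower the barrier somewhat.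

Before any figure can be weighed, its terms have to be known. Energies are given in electronic energy at ωB97M-V/def2-TZVP//B3LYP-D3(BJ)/def2-SVP in the gas phase, unless something else is named, and a barrier is counted from the minimum at the reactant end of the path. So how high is the saddle point? The calculation finds a 44.4 kcal/mol barrier in electronic energy above the minimum at the reactant end of the path at ωB97M-V/def2-TZVP//B3LYP-D3(BJ)/def2-SVP in the gas phase. The blind forecast of 37.0 kcal/mol for the barrier in electronic energy above the minimum at the reactant end of the path at ωB97M-V/def2-TZVP//B3LYP-D3(BJ)/def2-SVP in the gas phase came out 7.4 kcal/mol too low.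

That figure describes a motionless molecule, so what changes once vibrations are counted? Zero-point energy brings a 40.9 kcal/mol barrier in electronic energy with zero-point energy above the minimum at the reactant end of the path at ωB97M-V/def2-TZVP//B3LYP-D3(BJ)/def2-SVP in the gas phase. Thermal terms are the next thing to check, and enthalpy gives a 41.5 kcal/mol barrier in enthalpy above the minimum at the reactant end of the path at ωB97M-V/def2-TZVP//B3LYP-D3(BJ)/def2-SVP in the gas phase. What about free energy? The harmonic treatment yields a 40.1 kcal/mol barrier in free energy (harmonic, 1 atm) above the minimum at the reactant end of the path at ωB97M-V/def2-TZVP//B3LYP-D3(BJ)/def2-SVP in the gas phase. Does the standard state matter? The molar choice gives a 40.1 kcal/mol barrier in free energy (harmonic, 1 M) above the minimum at the reactant end of the path at ωB97M-V/def2-TZVP//B3LYP-D3(BJ)/def2-SVP in the gas phase.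

A sceptic would next question the softest vibrations. The treatment of low modes after Grimme gives each vibration an entropy between that of a harmonic oscillator and that of a free rotor, closer to the rotor the softer the vibration, while zero-point energy and enthalpy stay harmonic. With this treatment the calculation arrives at a 40.2 kcal/mol barrier in free energy (low modes after Grimme, 1 atm) above the minimum at the reactant end of the path at ωB97M-V/def2-TZVP//B3LYP-D3(BJ)/def2-SVP in the gas phase. The molar choice then gives a 40.2 kcal/mol barrier in free energy (low modes after Grimme, 1 M) above the minimum at the reactant end of the path at ωB97M-V/def2-TZVP//B3LYP-D3(BJ)/def2-SVP in the gas phase.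

One question remains: where does the step lead? The calculation reaches a reaction energy of 17.0 kcal/mol in electronic energy between the minima at the two ends of the path at ωB97M-V/def2-TZVP//B3LYP-D3(BJ)/def2-SVP in the gas phase. The blind forecast of 20.0 kcal/mol for the reaction energy in electronic energy between the minima at the two ends of the path at ωB97M-V/def2-TZVP//B3LYP-D3(BJ)/def2-SVP in the gas phase came out 3.0 kcal/mol too high. The geometry level gives a reaction energy of 15.4 kcal/mol in electronic energy between the minima at the two ends of the path at B3LYP-D3(BJ)/def2-SVP in the gas phase.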